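`C[C:6]#[N+:1][CH-:5][C:2](C1OCCO1)=[CH2:9]`

A methyl group on C6, a dioxolane ring on C2 and a methylene end at C9 are the groups at the reacting atoms in `C[C:6]#[N+:1][CH-:5][C:2](C1OCCO1)=[CH2:9]>>C[C:6]1=[N:1][CH:5]=[C:2](C2OCCO2)[CH2:9]1`.

The step drawn here, read from left to right, is a 1,5-electrocyclisation of a C-vinyl nitrile ylide.

Read the reactant from its methyl end. C6 carries the methyl group and is joined by a triple bond to N1, which bears the formal positive charge. N1 is bonded to C5, a carbon with one hydrogen and the formal negative charge. C5 is bonded to C2, and C2 is joined by a double bond to C9, which carries two hydrogens. These five atoms make up an open chain, with the two formal charges on neighbouring atoms and no net charge on the molecule.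

The group on C2 is a saturated ring of five atoms, two oxygens and three carbons. The ring carbon between the two oxygens is the one attached to C2. C5 and C9 carry nothing beyond hydrogen.

The two ends of the chain, C6 and C9, are the atoms that meet. C6-C9 forms, and it is the one bond that forms in this step; none breaks. Three drawn bonds change along the chain: C6-N1 drops to a double bond, C2-C9 drops to a single bond, and C5-C2 rises to a double bond. All the hydrogens stay on the carbons that held them in the reactant.

The product is a neutral molecule with a new five-membered ring of four carbons and one nitrogen. In it C6 still bears the methyl group, C2 still bears the dioxolane ring, and C9 is now a ring methylene.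

Both barriers count from the reactant at its lowest located minimum, at B3LYP-D3(BJ)/def2-SVP, with geometries and harmonic frequencies of that level, as an ideal gas at 298.15 K and 1 atm; in this class one molecule passes through the saddle point. Added here are the changes in zero-point energy and thermal enthalpy and the entropy term, which is minus the temperature times the change in entropy. This reaction's barrier: 12.8 kcal/mol in electronic energy, 13.3 kcal/mol in free energy; the correction is +0.5 kcal/mol. By itself the entropy term is +1.4 kcal/mol: on one molecule's way to the saddle point, translation and nearly all rotation stay as they were. 66 reactions of the class are counted: their median correction is +0.7 kcal/mol, and four of five run from -0.2 kcal/mol to +1.0 kcal/mol; here it lies inside that range. For a further reaction of the class: its electronic barrier plus 0.7 kcal/mol, margin 0.9 kcal/mol: enough in at least four of five counted reactions. Here: 12.8 kcal/mol plus 0.7 kcal/mol makes 13.5 kcal/mol, against 13.3 kcal/mol computed: 0.2 kcal/mol apart, inside the margin.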